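How high is the barrier in this step, and how long are the two bonds to the moving hydrogen at the saddle point? The reaction as drawn: `[c:5]12cc(ccc1C(=O)O[CH2:7]2)NC(=O)C(Nc1c(cccc1)C)=O.C1(=O)[N:2](C(c2ccccc12)=O)[O:9]>>N(c1c(C)cccc1)C(C(=O)Nc1ccc2[c:5]([CH:7]OC2=O)c1)=O.C1(=O)[N:2](C(c2c1cccc2)=O)[OH:9]`. This is a hydrogen atom transfer to the phthalimide N-oxyl radical.

Reading the left side: the substrate has a five-membered ring fused to a benzene ring, and that five-membered ring holds an ester group. C7 is the ring's methylene carbon. It carries H7 and is bonded to the ring oxygen and to the aromatic carbon C5. The other side of the substrate carries two amide groups joined carbonyl to carbonyl, with a methyl-bearing benzene ring beyond them. In the phthalimide oxyl, O9 sits on N2, and N2 stands between two carbonyl groups. On the right, C7 is drawn as a radical carbon bearing one hydrogen, and O9 bears the former H7. The new bond is H7-O9, and C7-H7 is lost.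

Two questions about the neighbours. Does C5-C7, next to the carbon that gives up its hydrogen, change in length? And what about N2-O9, on the side that takes the hydrogen?

The reactants show a C7-H7 distance of 1.09 Å at the reactant end, a C5-C7 distance of 1.50 Å at the path's start and an N2-O9 distance of 1.25 Å at the reactant end of the path. At the saddle point the calculation yields H7-O9 of length 1.23 Å and C7-H7 at 1.32 Å at the saddle. The two neighbours there come to a C5-C7 distance of 1.46 Å at the saddle and an N2-O9 distance of 1.32 Å at the saddle. In the products the computed structure has H7-O9 at 0.98 Å at the path's end, with C5-C7 of length 1.40 Å at the end of the path and an N2-O9 distance of 1.36 Å at the end of the path.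

Now the height, and a note for later: gas-phase electronic energy is meant, measured from the complex of both partners. A neural network potential named OrbMol v2 yielded energies and structures. The potential mimics ωB97M-V/def2-TZVPD. Electronic energies were corrected by a small network taught on similar steps at the potential's target DFT level. This hydrogen transfer has a barrier of 23.0 kcal/mol. On where the step finishes, the computation gives an energy change of 1.3 kcal/mol between the two end minima, with the products still together as one complex. The start is one located arrangement of the partners, in one conformer, which need not be the lowest. The electronic energies include no zero-point energy, while a hydrogen moves in this step. Not drawn is a hydrogen bond at the end, from the former H7 to a carbonyl oxygen (three bonds from C7).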